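What happens in the step `CC(C)(C#N)[CH2:9][OH:5]>>CC(C)(C#N)[CH:9]=[O:5].[H][H]`, and what does the calculation make of its barrier?

H9-H5 has to form, C9-H9 and O5-H5 have to break, and C9-O5 rises to a double bond. A hydrogen-hydrogen bond forms, a carbon-hydrogen bond breaks, a hydrogen-oxygen bond breaks and a carbon-oxygen single bond becomes a double bond: this pattern the step shares with the other members of its class, steps that start from one molecule, all from two public data sets, all recomputed alike. Of a structure only the changing bonds, and which of them have an atom in common, decide on membership; 9 non-hydrogen atoms is the largest member's size.

The reactant `CC(C)(C#N)[CH2:9][OH:5]` is a primary alcohol, and the whole step happens within this one molecule. C9 is the carbon of its methylene group: it bears H9, a second hydrogen, the hydroxyl oxygen O5, and a quaternary carbon. O5 bears H5 and is joined to C9 by a single bond. The quaternary carbon next to C9 bears two methyl groups and a cyano group, and it has no hydrogen of its own. The two hydrogens that meet stand on neighbouring atoms, H9 on carbon and H5 on oxygen, and no second molecule supplies either of them. At the saddle point the reacting atoms C9, H9, H5 and O5 form a ring of four atoms. The products are two molecules. In the aldehyde `CC(C)(C#N)[CH:9]=[O:5]`, C9 now bears a double bond to O5 and keeps one hydrogen, and O5 bears no hydrogen. The other product is dihydrogen, `[H][H]`, made of H5 and H9.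

On geometries from B3LYP-D3(BJ)/def2-SVP throughout: electronic energies in the gas phase, with barriers from the minimum at the reactant end of the path. The barrier of this step: 92.2 kcal/mol at M06-2X/def2-TZVP; 90.8 kcal/mol at ωB97M-V/def2-TZVP; the move, -1.4 kcal/mol. In its class, 106 steps computed alike, the same change comes to -1.8 kcal/mol in the median and to between -2.7 kcal/mol and -1.4 kcal/mol in eight of ten: this step lies at the upper edge of that span. The barrier at ωB97M-V/def2-TZVP of a next step computed alike is estimated by its barrier at M06-2X/def2-TZVP with the class's median added, give or take 0.9 kcal/mol: in the class itself that held for eight of ten or more of the steps. Left as it stands, this step's 92.2 kcal/mol at M06-2X/def2-TZVP lies 1.4 kcal/mol from its barrier at ωB97M-V/def2-TZVP; with the median added the sum reads 90.4 kcal/mol and misses by 0.4 kcal/mol: within the allowance. This step belongs to the 106 steps counted.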